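`O=[S:7]1(=O)[CH2:9][C:8](C(F)F)=[CH:3][C@H:1]1c1ccccc1>>O=[S:7]=O.FC(F)[C:8](=[CH2:9])/[CH:3]=[CH:1]\c1ccccc1`

`O=[S:7]1(=O)[CH2:9][C:8](F)=[CH:3][C@H:1]1c1ccccc1>>O=[S:7]=O.F[C:8](=[CH2:9])/[CH:3]=[CH:1]\c1ccccc1`

The two reactions drawn here belong to one class: read from left to right, each is a cheletropic loss of sulfur dioxide from a 3-sulfolene to a diene.

The one thing that differs between the two structures is the group on C8: the difluoromethyl member has a difluoromethyl group there, a carbon with two fluorines and one hydrogen, and the fluoro member has a lone fluorine bonded straight to C8. Now the rest of the drawing, common to both. Each reactant is a five-membered ring of S7, C9, C8, C3 and C1. S7 is the ring sulfur and carries two oxygens. C9 is a methylene carbon between S7 and C8. C8 and C3 share the ring's double bond. C1 is bonded to C3 and S7, carries a phenyl group and one hydrogen, and is a stereocentre.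

Bond changes, same in both members: C9-S7 breaks and C1-S7 breaks, which takes S7 out of the ring with its two oxygens. No bond forms between atoms that start unbonded. In the carbon chain left behind, C9-C8 rises to a double bond, C3-C1 rises to a double bond, and C8-C3 drops to a single bond.

Where the changed group sits: on C8, which is bonded to C9 and C3 on both sides of the arrow. C8 is next to C9, one end of a breaking bond, and two bonds away from C1, the end of the other.

Products: sulfur dioxide in both, plus a diene running from C9 to C1, with the phenyl group on C1 and the changed group on C8.

The kind of energy and the level stay the same throughout: electronic energy, at B3LYP-D3(BJ)/def2-SVP; both media use one set of geometries, optimised in the gas phase; which barrier is the lower is said only for gaps over 1.0 kcal/mol; the zero of both barriers is the reactant at its lowest located minimum.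

In the gas phase, the difluoromethyl member has a barrier of 19.0 kcal/mol and the fluoro member one of 17.7 kcal/mol: the two lie 1.3 kcal/mol apart, and the fluoro member has the lower barrier.

In a conductor-like polarizable continuum model of acetonitrile the barrier is 21.0 kcal/mol for the difluoromethyl member and 18.3 kcal/mol for the fluoro member: the fluoro member has the lower barrier, by 2.7 kcal/mol.

With the change of medium the difluoromethyl member's barrier moves by +2.0 kcal/mol and the fluoro member's by +0.6 kcal/mol; taken as the fluoro member's barrier less the difluoromethyl member's, the gap is -1.3 kcal/mol in the gas phase and -2.7 kcal/mol in the conductor-like model of acetonitrile, a move of 1.4 kcal/mol.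

Among 397 counted pairs that 293 reactions of the class form, the same change of medium moves a barrier by 0.9 kcal/mol in the median and a pair's gap by 0.7 kcal/mol, sizes without sign; eight of ten gaps move by 1.5 kcal/mol or less; where the gap is called in the gas phase, in 225 pairs, the order holds in the conductor-like model of acetonitrile in 173, turns in 1 and is too close to call in 51; this pair is among those counted.

For a further pair of this class, the gap in the gas phase carries over to the conductor-like model of acetonitrile as it is, within 1.5 kcal/mol in eight cases of ten; a barrier by itself moves by 0.9 kcal/mol in the median, more than a gap (0.7 kcal/mol) but less than twice as far; the 1.5 kcal/mol comes from the spread of the gaps' moves and says nothing of the error of the continuum model.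

Worked on this pair: a move of 1.4 kcal/mol, within the allowance of 1.5 kcal/mol; the pair's order holds: the fluoro member has the lower barrier in the gas phase and in the conductor-like model of acetonitrile.

How often such an estimate holds was counted on some computed cases of the class; for further cases it may hold less often.

Outside that comparison, on the same geometries, the more reliable ωB97M-V/def2-TZVP gives gas-phase barriers of 34.4 kcal/mol for the difluoromethyl member and 32.8 kcal/mol for the fluoro member.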